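Read as drawn, the step sets a small alcohol beside a ketone whose carbonyl carbon carries two different carbon chains: `[CH3:5][OH:3].COC[C:9](CC(C)C)=[O:7]>>[CH2:5]=[O:3].COC[C@H:9](CC(C)C)[OH:7]`. As drawn, from left to right, this step is an uncatalysed transfer of two hydrogens from an alcohol to a carbonyl group.

The alcohol is methanol. Its carbon C5 carries three hydrogens, H5 among them, and the hydroxyl oxygen O3, which in turn carries H3. The ketone has C9 as its carbonyl carbon and O7 as its carbonyl oxygen. On one side of C9 stands a methoxymethyl group, a methylene carbon bearing an ether oxygen with a methyl group on it. On the other side stands an isobutyl group, a methylene carbon joined to a carbon with two methyl groups. Neither molecule holds a ring, and neither bears a formal charge.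

Four bonds to hydrogen are involved, and the two hydrogens end up on different atoms of the ketone. H5 passes from carbon to carbon: H5-C5 breaks and H5-C9 forms. H3 passes from oxygen to oxygen: O3-H3 breaks and H3-O7 forms. The two carbon-oxygen bonds change their order in the same step: C5-O3 rises to a double bond, and C9-O7 drops to a single bond. The ether oxygen and both chains on C9 take part in none of these changes.

The products are formaldehyde, `[CH2:5]=[O:3]`, and a secondary alcohol, `COC[C@@H:9]([OH:7])CC(C)C`. In the alcohol, C9 now bears the former H5, a hydroxyl group and both chains, and it is drawn with one configuration.

On geometries from B3LYP-D3(BJ)/def2-SVP throughout: electronic energies in the gas phase, with barriers from the separated molecules. From M06-2X/def2-TZVP to ωB97M-V/def2-TZVP this step's barrier goes from 30.0 kcal/mol to 31.3 kcal/mol: by +1.3 kcal/mol. In its class, 92 steps computed alike, the same change comes to +1.3 kcal/mol in the median and to between +0.9 kcal/mol and +1.6 kcal/mol in eight of ten: this step lies inside that span. In eight of ten or more of these steps the class's median, added to the barrier at M06-2X/def2-TZVP, gave the barrier at ωB97M-V/def2-TZVP to within 0.4 kcal/mol: on a next step of the class computed alike allow for that much. For this step too the sum came within the allowance: 31.3 kcal/mol, 0.0 kcal/mol from its barrier at ωB97M-V/def2-TZVP; without the median added the miss is 1.3 kcal/mol; this step is one of the 92 steps counted.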